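I start with the drawing: `C1COC([C:6]#[CH:4])O1.C[BH:7]C>>C[B:7](C)/[CH:4]=[CH:6]/C1OCCO1`. C6 carries the five-membered ring with its two oxygens. C4 is the terminal carbon and carries one hydrogen. B7 carries two methyl groups and H7. So boron has to reach C4, and H7 has to reach C6. Two bonds form, C4-B7 and C6-H7, and B7-H7 breaks. C4-C6 is drawn triple on the left and double on the right.

The step drawn here, read from left to right, is a hydroboration of an alkyne by a free monomeric borane, boron and hydrogen adding to one side over four centres.

Now I fix the geometries. The saddle point and the minima on both sides were optimised at B3LYP-D3(BJ)/def2-SVP. Every other level here is a single point on those geometries. Two questions stand open. How high is the barrier at the geometry's own level? And how far does the number differ from one level to another? The level is B3LYP-D3(BJ)/def2-SVP in the gas phase, the energies are given in electronic energy and a barrier is counted from the complex of the two partners, unless something else is named.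

I begin with the geometry's own level. The step has a barrier of 5.1 kcal/mol above the complex of the two partners, in electronic energy at B3LYP-D3(BJ)/def2-SVP in the gas phase. Now the two ends of the path. The calculation gives a reaction energy that comes to -52.5 kcal/mol between the minima at the two ends of the path, in electronic energy at B3LYP-D3(BJ)/def2-SVP in the gas phase.

I go through the other levels one at a time, one basis set after another. I take B3LYP/6-31G(d) now. What does this level make of the saddle point? On those geometries the step has a barrier of 7.0 kcal/mol above the complex of the two partners, in electronic energy at B3LYP/6-31G(d)//B3LYP-D3(BJ)/def2-SVP in the gas phase. For the two ends I get a reaction energy that comes to -51.5 kcal/mol between the minima at the two ends of the path, in electronic energy at B3LYP/6-31G(d)//B3LYP-D3(BJ)/def2-SVP in the gas phase. With B3LYP-D3(BJ)/def2-SVP as the reference, B3LYP/6-31G(d)//B3LYP-D3(BJ)/def2-SVP gives a barrier, counted from the complex of the two partners, that is 1.9 kcal/mol higher, in electronic energy in the gas phase.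

Next I change the basis set and go to B3LYP/def2-SVP. On the same geometries I now get a barrier of 6.3 kcal/mol above the complex of the two partners, in electronic energy at B3LYP/def2-SVP//B3LYP-D3(BJ)/def2-SVP in the gas phase. The two ends come with a reaction energy that comes to -52.3 kcal/mol between the minima at the two ends of the path, in electronic energy at B3LYP/def2-SVP//B3LYP-D3(BJ)/def2-SVP in the gas phase. What does the dispersion term do to the barrier? At B3LYP-D3(BJ)/def2-SVP, in electronic energy, the D3(BJ) dispersion term lowers the barrier, counted from the complex of the two partners, by 1.2 kcal/mol.

Then I turn to PBE0-D3(BJ)/def2-TZVP. On the same geometries the step has a barrier of 0.9 kcal/mol above the complex of the two partners, in electronic energy at PBE0-D3(BJ)/def2-TZVP//B3LYP-D3(BJ)/def2-SVP in the gas phase. The ends of the path carry a reaction energy that comes to -54.3 kcal/mol between the minima at the two ends of the path, in electronic energy at PBE0-D3(BJ)/def2-TZVP//B3LYP-D3(BJ)/def2-SVP in the gas phase. With B3LYP-D3(BJ)/def2-SVP as the reference, PBE0-D3(BJ)/def2-TZVP//B3LYP-D3(BJ)/def2-SVP gives a barrier, counted from the complex of the two partners, that is 4.2 kcal/mol lower, in electronic energy in the gas phase.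

One level remains, ωB97X-D/def2-TZVP. Here the step has a barrier of 6.0 kcal/mol above the complex of the two partners, in electronic energy at ωB97X-D/def2-TZVP//B3LYP-D3(BJ)/def2-SVP in the gas phase. For the two ends I note a reaction energy that comes to -51.0 kcal/mol between the minima at the two ends of the path, in electronic energy at ωB97X-D/def2-TZVP//B3LYP-D3(BJ)/def2-SVP in the gas phase. With B3LYP-D3(BJ)/def2-SVP as the reference, ωB97X-D/def2-TZVP//B3LYP-D3(BJ)/def2-SVP moves the barrier, counted from the complex of the two partners, by no more than 0.9 kcal/mol, in electronic energy in the gas phase: the two values count as about the same.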